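`CC[C:4](=[CH:10]/[CH:1]=[CH2:11])/[CH:6]=[CH:2]\[CH3:5]`

How high is the barrier of this hydrogen shift, now that I keep meeting several numbers for it?

Let us begin with the bonds. H5-C11 forms and H5-C5 breaks, so H5 leaves the methyl carbon C5 and arrives on the methylene end C11. The chain between those two carbons has to rearrange as well. C5-C2 rises to a double bond, C6-C4 rises to a double bond, and C10-C1 rises to a double bond. C2-C6 drops to a single bond, C4-C10 drops to a single bond, and C1-C11 drops to a single bond. The whole step is `CC[C:4](=[CH:10]/[CH:1]=[CH2:11])/[CH:6]=[CH:2]\[CH3:5]>>CC[C:4](/[CH:10]=[CH:1]\[CH3:11])=[CH:6]/[CH:2]=[CH2:5]`. Written without labels, the product `C=C/C=C(\C=C/C)CC` is the same structure as the reactant `C=C/C=C(\C=C/C)CC`.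

So your question divides into smaller ones. How high is the saddle point between these two ends? What happens to that height as we pass from one kind of energy to the next? And from which point do we start counting? Keep in mind that all the numbers below belong to one and the same saddle point.

We start from the barest number. What follows is electronic energy at ωB97M-V/def2-TZVP on geometries from B3LYP-D3(BJ)/def2-SVP in the gas phase wherever nothing else is named, with each barrier counted from the reactant at its lowest located minimum. For this hydrogen shift the calculation finds a barrier in electronic energy above the reactant at its lowest located minimum at ωB97M-V/def2-TZVP//B3LYP-D3(BJ)/def2-SVP in the gas phase that comes to 28.5 kcal/mol.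

Now we walk through the kinds of energy. Zero-point energy is the vibrational energy that a molecule keeps even at the bottom of its potential well. Going from electronic energy to electronic energy with zero-point energy at B3LYP-D3(BJ)/def2-SVP in the gas phase lowers the barrier, counted from the reactant at its lowest located minimum, by 2.3 kcal/mol. The result is a barrier in electronic energy with zero-point energy above the reactant at its lowest located minimum at ωB97M-V/def2-TZVP//B3LYP-D3(BJ)/def2-SVP in the gas phase that comes to 26.2 kcal/mol.

We move on to the next kind. Going from electronic energy to enthalpy at B3LYP-D3(BJ)/def2-SVP in the gas phase lowers the barrier, counted from the reactant at its lowest located minimum, by 3.3 kcal/mol. This yields a barrier in enthalpy above the reactant at its lowest located minimum at ωB97M-V/def2-TZVP//B3LYP-D3(BJ)/def2-SVP in the gas phase that comes to 25.2 kcal/mol.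

Then comes free energy. Going from electronic energy to free energy (harmonic, 1 atm) at B3LYP-D3(BJ)/def2-SVP in the gas phase lowers the barrier, counted from the reactant at its lowest located minimum, by 1.1 kcal/mol. The computed value is a barrier in free energy (harmonic, 1 atm) above the reactant at its lowest located minimum at ωB97M-V/def2-TZVP//B3LYP-D3(BJ)/def2-SVP in the gas phase that comes to 27.4 kcal/mol.

What about the treatment of the low modes? Going from electronic energy to free energy (low modes after Grimme, 1 atm) at B3LYP-D3(BJ)/def2-SVP in the gas phase lowers the barrier, counted from the reactant at its lowest located minimum, by 1.2 kcal/mol. With that treatment we arrive at a barrier in free energy (low modes after Grimme, 1 atm) above the reactant at its lowest located minimum at ωB97M-V/def2-TZVP//B3LYP-D3(BJ)/def2-SVP in the gas phase that comes to 27.3 kcal/mol.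

The standard state remains. With harmonic modes the calculation has a barrier in free energy (harmonic, 1 M) above the reactant at its lowest located minimum at ωB97M-V/def2-TZVP//B3LYP-D3(BJ)/def2-SVP in the gas phase that comes to 27.4 kcal/mol. With the low modes after Grimme it has a barrier in free energy (low modes after Grimme, 1 M) above the reactant at its lowest located minimum at ωB97M-V/def2-TZVP//B3LYP-D3(BJ)/def2-SVP in the gas phase that comes to 27.3 kcal/mol.

That leaves the starting point of the count. This step has one molecule at each end, so there are no partners to separate. Up to now every number has started from the reactant at its lowest located minimum. The path that runs from the saddle point towards the reactant ends in a minimum of its own, and that minimum is a second starting point. Returning to bare electronic energy, the computed height from there is a barrier in electronic energy above the minimum at the reactant end of the path at ωB97M-V/def2-TZVP//B3LYP-D3(BJ)/def2-SVP in the gas phase that comes to 24.7 kcal/mol.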